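Seeing these two structures, a forecaster would ask first how hard they should be to join. The drawing is `C/[CH:5]=[CH:2]/[CH:7]=[CH2:1].COCC[CH:4]=[O:6]>>COCC[C@H:4]1[CH2:1][CH:7]=[CH:2][C@H:5](C)[O:6]1`. The step drawn here, read from left to right, is a hetero-Diels-Alder reaction of a diene with a heterodienophile. Partner A is `[CH2:1]=[CH:7]/[CH:2]=[CH:5]/C`, which bears C1, C2, C5 and C7, and partner B is `COCC[CH:4]=[O:6]`, which bears C4 and O6. Two bonds form, C1-C4 and C5-O6, and the product is a six-membered ring containing O6. The methyl group stands on C5, and C4 carries the chain with the ether oxygen.

The forecaster reasoned that a carbonyl would be a poor partner for an ordinary diene. The forecaster thought that neither molecule would bring any activation, since the remote ether should do little electronically. The forecaster argued that the orbital match would be mediocre, so the electronic cost should weigh heavily. The forecaster expected a further entropic cost from the loss of translational and rotational freedom. The forecaster concluded that these two costs would fix the free-energy barrier.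

The two forming bonds were expected to be quite unequal. The forecaster reasoned that the unsubstituted terminus C1 would be nucleophilic and that the carbonyl carbon C4 would be electrophilic. It expected C5-O6 to be the longer contact because the oxygen lone pair should be a weak partner for the diene terminus. The forecaster argued that the methyl on C5 should make that carbon the less reactive end. The forecaster concluded that the transition state would be central because C1-C4 would be well formed while C5-O6 would only be beginning.

Is there one saddle point to speak of, or several? The path has a single stage. Which pairing of frontier orbitals lies closer? The gap from the HOMO of partner A to the LUMO of partner B at B3LYP-D3(BJ)/def2-SVP, 5.2 eV, is smaller than the gap from the HOMO of partner B to the LUMO of partner A at B3LYP-D3(BJ)/def2-SVP, 6.2 eV. Before any height can be weighed, its terms must be fixed: unless something else is named, an energy here is a free energy (harmonic, 1 atm) at PBE0-D3(BJ)/def2-SVP on geometries from B3LYP-D3(BJ)/def2-SVP in the gas phase and a barrier is counted from the separated molecules. The transition state computed for this step is the exo one. What does reaching the saddle point cost the two molecules, and what do they get back? The 25.3 kcal/mol of electronic energy to distort partner A, the 17.0 kcal/mol of electronic energy to distort partner B and the electronic interaction energy of -21.5 kcal/mol between them add up to the barrier of 20.8 kcal/mol in electronic energy above the separated molecules at B3LYP-D3(BJ)/def2-SVP in the gas phase. How much does the free-energy figure depend on the method? Keeping the structures of the saddle point and of the minima on both sides as B3LYP-D3(BJ)/def2-SVP gave them, the barrier in free energy (harmonic, 1 atm) above the separated molecules in the gas phase is 35.8 kcal/mol at B3LYP-D3(BJ)/def2-SVP, 38.8 kcal/mol at B3LYP-D3(BJ)/def2-TZVP, 36.0 kcal/mol at PBE0-D3(BJ)/def2-TZVP, 40.5 kcal/mol at ωB97X-D/6-311+G(d,p) and 34.1 kcal/mol at PBE0-D3(BJ)/def2-SVP. The blind forecast of 35.0 kcal/mol for the barrier in free energy (harmonic, 1 atm) above the separated molecules at PBE0-D3(BJ)/def2-SVP//B3LYP-D3(BJ)/def2-SVP in the gas phase lies 0.9 kcal/mol over the calculated value and counts as a hit. Does a surrounding continuum alter the electronic climb? The barrier, counted from the separated molecules, moves by 0.5 kcal/mol on the way from the gas phase into a conductor-like polarizable continuum model of toluene, at B3LYP-D3(BJ)/def2-SVP, in electronic energy: the two values count as about the same. And what lies at the end of the path? The step closes with a -16.0 kcal/mol reaction energy between the separate, relaxed molecules of the two sides, in free energy (harmonic, 1 atm) at PBE0-D3(BJ)/def2-SVP//B3LYP-D3(BJ)/def2-SVP in the gas phase.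

Now the geometry. What distance separates C1 from C4 at the saddle point? The optimised structure has C1-C4 measuring 2.03 Å at the transition state. The forecast of 2.05 Å for C1-C4 is 0.02 Å longer than the calculated value and counts as a hit. And the carbon-oxygen contact? In the calculation the same structure shows C5-O6 measuring 2.08 Å. The forecast of 2.35 Å for C5-O6 is 0.27 Å longer than the calculated value. The finished ring, for scale, has C1-C4 measuring 1.53 Å at the product end of the path and C5-O6 measuring 1.42 Å.

How much bonding exists at those distances? That needs a measure of its own, and by bond order is meant the Wiberg bond order in the IAO basis, by charge the IAO charge, at B3LYP-D3(BJ)/def2-SVP. Has charge passed between the partners by then? Partner A has given up 0.23 e of charge at the transition state, and partner B has taken up 0.23 e of charge at the transition state. What of the two new bonds? The saddle point carries a C1-C4 bond order of 0.48 at the transition state and a C5-O6 bond order of 0.31. The carbon chain of the diene shows a C1-C7 bond order of 1.41, a C7-C2 bond order of 1.43 and a C2-C5 bond order of 1.45. The carbonyl stands at a C4-O6 bond order of 1.43. How far have the new bonds come? C1-C4 has covered 48% of the way to its product bond order, and C5-O6 has covered 33% of the way to its product bond order. The two forming bonds have made 40% of their change in bond order on average. Set against each other, the two forming bonds give a synchronicity of 0.81 at the transition state. Where, then, does the saddle point stand along the path? The blind forecast that the transition state would be central holds: this is a central transition state. For steps of this kind the more reliable ωB97M-V/def2-TZVP puts the reaction energy about 7 kcal/mol higher than PBE0-D3(BJ)/def2-SVP does, which would make it about -9 kcal/mol in free energy for this step.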